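How far does the barrier of this ring closure depend on the kind of calculation, and what do I allow for on the next step like it?

Good question, and the place to begin is the groups drawn on the reacting atoms in `C/[N:2]=[C:9](N)/[C:6](N)=[CH:1]\N>>C[N:2]1[C:9](N)=[C:6](N)[C@H:1]1N`: C1 carries a hydrogen and an amino group, N2 a methyl group, and C6 and C9 one amino group each. The steps of its class are taken from two public data sets and computed anew: those in which the same pattern of bonds between the same elements forms, breaks and changes in order.

Now read the reactant along its backbone. It is an open chain of four reacting atoms, N2, C9, C6 and C1, with a double bond between N2 and C9, a single bond between C9 and C6, and a double bond between C6 and C1. N2 and C1 are the two ends of that chain. Each amino group stays on the atom that carries it in the reactant, the methyl group stays on N2, and the hydrogen stays on C1. No group leaves, no hydrogen moves, and neither side has a formal charge, so reactant and product are isomers.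

Four bonds change. C1-N2 forms, joining the two ends of the chain, and it is the one new bond of the step; no bond breaks. C6-C1 drops to a single bond, C9-N2 drops to a single bond, and C9-C6 rises to a double bond. At the saddle point C1, N2, C9 and C6 form a ring of four atoms.

The product holds a four-membered ring of one nitrogen and three carbons. N2 now has three single bonds, one of them to its methyl group. C1 is a saturated carbon with four different neighbours, the hydrogen and the amino group among them, and it is drawn as a stereocentre with one definite configuration. C6 and C9 each bear an amino group on the double bond of the ring.

Counted from the minimum at the reactant end of the path: electronic energies, gas phase, geometries from B3LYP-D3(BJ)/def2-SVP throughout. The barrier of this step: 50.7 kcal/mol at B3LYP/def2-SVP; 50.6 kcal/mol at B3LYP-D3(BJ)/def2-SVP; the move, -0.1 kcal/mol. Of its class 261 steps are computed alike: for them that move has a median of -0.1 kcal/mol, and eight of ten lie between -0.7 kcal/mol and +0.4 kcal/mol: this step lies inside that span. Between B3LYP/def2-SVP and B3LYP-D3(BJ)/def2-SVP the class's median move is small, -0.1 kcal/mol: on a next step of this class computed alike it is the allowance that counts: 0.6 kcal/mol around the barrier at B3LYP/def2-SVP with the median added, as in eight of ten or more of these steps. For this step the sum is 50.6 kcal/mol and the barrier at B3LYP-D3(BJ)/def2-SVP 50.6 kcal/mol: 0.0 kcal/mol apart, within the allowance; taken as it is, the barrier at B3LYP/def2-SVP misses that at B3LYP-D3(BJ)/def2-SVP by 0.1 kcal/mol; this step is one of the 261 steps counted.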